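`FC(F)c1cn[c:1]([N:6]=[N+:3]=[N-:4])[n:9]c1`

The azide group sits on C1, a ring carbon that stands between two ring nitrogens of a pyrimidine, and one of those nitrogens is N9. The difluoromethyl group stands on the ring carbon opposite C1. As drawn, the step runs `FC(F)c1cn[c:1]([N:6]=[N+:3]=[N-:4])[n:9]c1>>FC(F)c1cn[c:1]2[n:6][n:3][n:4][n:9]2c1`.

As drawn, from left to right, this step is an azide-tetrazole ring closure.

N9-N4 forms as the new bond. The product carries a five-membered ring fused to the six-membered one.

From the structures one would expect the lone pair of N9 to attack the terminal azide nitrogen N4 as the chain bends. The forecaster reasoned that bending the chain would be the main cost, along with some loss of ring character in the pyrimidine. It reasoned that the difluoromethyl group should lower the electron density on N9 and raise the barrier slightly. The forecaster judged that a pyrimidine would be a weaker nucleophilic partner than a pyridine. The forecaster argued that the reaction energy should hinge on a close balance between the stabilisation of the new ring and what the azide and the pyrimidine give up. It concluded that the step should be mildly downhill, with the electron-poor ring nudging it toward neutrality.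

One convention governs the numbers that follow: unless something else is named, an energy here is an electronic energy at ωB97M-V/def2-TZVP on geometries from B3LYP-D3(BJ)/def2-SVP in the gas phase, and a barrier is counted from the reactant at its lowest located minimum. The calculation gives a barrier of 24.3 kcal/mol in electronic energy above the reactant at its lowest located minimum at ωB97M-V/def2-TZVP//B3LYP-D3(BJ)/def2-SVP in the gas phase. The blind forecast of 20.0 kcal/mol for the barrier in electronic energy above the reactant at its lowest located minimum at ωB97M-V/def2-TZVP//B3LYP-D3(BJ)/def2-SVP in the gas phase was 4.3 kcal/mol too low.

The saddle point stays the same while the kind of energy changes. The first term is zero-point energy, which brings a barrier of 23.6 kcal/mol in electronic energy with zero-point energy above the reactant at its lowest located minimum at ωB97M-V/def2-TZVP//B3LYP-D3(BJ)/def2-SVP in the gas phase. Going from electronic energy to electronic energy with zero-point energy at B3LYP-D3(BJ)/def2-SVP in the gas phase moves the barrier, counted from the reactant at its lowest located minimum, by 0.6 kcal/mol, which counts as about the same.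

The enthalpy of activation is the enthalpy of the saddle point minus that of the reactant, each being electronic energy plus zero-point and thermal energy. Its value here is a barrier of 23.0 kcal/mol in enthalpy above the reactant at its lowest located minimum at ωB97M-V/def2-TZVP//B3LYP-D3(BJ)/def2-SVP in the gas phase. Going from electronic energy to enthalpy at B3LYP-D3(BJ)/def2-SVP in the gas phase lowers the barrier, counted from the reactant at its lowest located minimum, by 1.2 kcal/mol.

Free energy comes next, as a barrier of 24.5 kcal/mol in free energy (harmonic, 1 atm) above the reactant at its lowest located minimum at ωB97M-V/def2-TZVP//B3LYP-D3(BJ)/def2-SVP in the gas phase. Going from electronic energy to free energy (harmonic, 1 atm) at B3LYP-D3(BJ)/def2-SVP in the gas phase moves the barrier, counted from the reactant at its lowest located minimum, by 0.2 kcal/mol, which counts as about the same. Treating the low modes separately yields a barrier of 24.3 kcal/mol in free energy (low modes after Grimme, 1 atm) above the reactant at its lowest located minimum at ωB97M-V/def2-TZVP//B3LYP-D3(BJ)/def2-SVP in the gas phase. Going from electronic energy to free energy (low modes after Grimme, 1 atm) at B3LYP-D3(BJ)/def2-SVP in the gas phase moves the barrier, counted from the reactant at its lowest located minimum, by 0.1 kcal/mol, which counts as about the same. A change of standard state leads to a barrier of 24.3 kcal/mol in free energy (low modes after Grimme, 1 M) above the reactant at its lowest located minimum at ωB97M-V/def2-TZVP//B3LYP-D3(BJ)/def2-SVP in the gas phase. Its harmonic counterpart is a barrier of 24.5 kcal/mol in free energy (harmonic, 1 M) above the reactant at its lowest located minimum at ωB97M-V/def2-TZVP//B3LYP-D3(BJ)/def2-SVP in the gas phase.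

The starting point of the count is a separate question. The path itself begins at a minimum of its own. Counted from there, the climb comes out as a barrier of 24.2 kcal/mol in electronic energy above the minimum at the reactant end of the path at ωB97M-V/def2-TZVP//B3LYP-D3(BJ)/def2-SVP in the gas phase.

That leaves where the step leads. The step has a reaction energy of 1.7 kcal/mol in electronic energy between the minima at the two ends of the path at ωB97M-V/def2-TZVP//B3LYP-D3(BJ)/def2-SVP in the gas phase. It also has a reaction energy of 1.7 kcal/mol in electronic energy between the separate, relaxed molecules of the two sides at ωB97M-V/def2-TZVP//B3LYP-D3(BJ)/def2-SVP in the gas phase. The blind forecast of -4.0 kcal/mol for the reaction energy in electronic energy between the separate, relaxed molecules of the two sides at ωB97M-V/def2-TZVP//B3LYP-D3(BJ)/def2-SVP in the gas phase was 5.7 kcal/mol too low. The step shows a reaction energy of 6.9 kcal/mol in electronic energy between the minima at the two ends of the path at B3LYP-D3(BJ)/def2-SVP in the gas phase.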